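Which bonds change when butanamide becomes a cyclobutane, and how high is the barrier of that step?

Let us begin with the drawing: `N[C:2](CC[CH3:5])=[O:9]>>N[C:2]1([OH:9])CC[CH2:5]1`. In this step a carbon-carbon bond forms, a hydrogen-oxygen bond forms, a carbon-hydrogen bond breaks and a carbon-oxygen double bond becomes a single bond; the steps of its class, steps that start from one molecule, taken from two public data sets and computed anew, all share this pattern of bonds between the same elements. For the class it counts which bonds change and which of them share an atom, nothing else in the molecule; no member has more than 10 non-hydrogen atoms.

Now look at what sits on the reacting atoms in the reactant, a straight open chain with an amide group at one end. C2 is the carbonyl carbon of that primary amide: it carries the amino group, the double-bonded O9 and the chain. Two unlabelled methylene groups link C2 to C5, the methyl carbon at the far end of the chain. H5 is one of the three hydrogens on C5. C5 carries nothing beyond those hydrogens and the chain, and O9 is bonded to C2 alone, so the amide group and the methyl end are the two sites to watch.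

The reacting atoms are C2, O9, H5 and C5. H5 is bonded to C5 in the reactant and to O9 in the product: C5-H5 breaks and O9-H5 forms. In the same step the new bond C5-C2 forms, and C2-O9 drops to a single bond. At the saddle point these reacting atoms form a ring of four atoms.

New in the product is a cyclobutane ring of four carbons. C2 now bears a hydroxyl group and its amino group on that ring, and C5 is a ring methylene with two hydrogens.

One level throughout, B3LYP-D3(BJ)/def2-SVP, geometries and harmonic frequencies included; 298.15 K, an ideal gas at 1 atm; in this class one molecule passes through the saddle point; each barrier is taken from the minimum at the reactant end of the path. Three terms lead from the electronic barrier to the free energy of activation: zero-point energy, thermal enthalpy, and minus the temperature times the entropy, each as a change. This step's barrier: 86.1 kcal/mol in electronic energy, 84.7 kcal/mol in free energy; the correction is -1.4 kcal/mol. 96 of this class's steps give a median correction of -2.3 kcal/mol; their middle four fifths span -3.3 kcal/mol to -1.1 kcal/mol; the step told here lies inside that range. An estimate for a further step of the class: its electronic barrier with 2.3 kcal/mol taken off, give or take 1.2 kcal/mol; at least four counted steps in five bear that out. 86.1 kcal/mol less 2.3 kcal/mol leaves 83.8 kcal/mol; computed: 84.7 kcal/mol; the gap, 0.9 kcal/mol, lies inside the margin.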